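What happens to this alkyne when the carbene meets it, and which bonds are new at the end?

Start with the groups at the reacting atoms in the step as drawn, `[F:5][C:9][F:8].Brc1ccc([C:2]#[C:3]c2ccccc2)cc1>>Brc1ccc([C:2]2=[C:3](c3ccccc3)[C@@:9]2([F:5])[F:8])cc1`: C2 carries a para-bromophenyl ring, C3 carries a phenyl ring, and C9 carries the two fluorine atoms F5 and F8.

The step drawn here, read from left to right, is an addition of a singlet carbene to an alkyne (a cyclopropene forms).

On the left stand two separate molecules. The first, `[F:5][C:9][F:8]`, is nothing but C9 and its two fluorines, and C9 has just two bonds as drawn. The second, `Brc1ccc([C:2]#[C:3]c2ccccc2)cc1`, is a diaryl alkyne: C2 and C3 are joined by a triple bond, and each has one further bond, to its benzene ring. The two ends of the alkyne differ as drawn: the bromine stands on the ring at C2, at the position opposite the alkyne, and the ring at C3 has no substituent. Neither C2 nor C3 bears a hydrogen.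

On the right stands one molecule, `[F:5][C:9]1([F:8])[C:3](c2ccccc2)=[C:2]1c1ccc(Br)cc1`, which holds every atom of the two on the left. Two bonds are new: C9-C2 forms, and C9-C3 forms. They close a three-membered ring of C2, C3 and C9. The bond C2-C3 is triple on the left and double on the right, and it is part of that ring. No bond is drawn as breaking. C9 has four bonds on the right, to F5, F8, C2 and C3.

Reaction energies are differences between the separate, relaxed molecules of the two sides; the two levels differ in how the energy is computed, not in the structures: the geometries are those of B3LYP-D3(BJ)/def2-SVP; all energies are electronic energies in the gas phase.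

From B3LYP-D3(BJ)/def2-SVP to ωB97M-V/def2-TZVP this step's reaction energy goes from -57.5 kcal/mol to -51.7 kcal/mol; the shift is +5.8 kcal/mol.

Within the class, over 239 counted steps, the shift has a median of +6.1 kcal/mol, eight of ten from +5.0 kcal/mol to +7.3 kcal/mol; among those counted, this step lies inside that span.

Given a further step of the class, add 6.1 kcal/mol to the value at B3LYP-D3(BJ)/def2-SVP, and the result estimates that step's reaction energy at ωB97M-V/def2-TZVP, with a margin of 1.2 kcal/mol, that span's farthest reach from its median; that margin is on the change of level alone.

This step by the rule: -57.5 kcal/mol plus 6.1 kcal/mol comes to -51.4 kcal/mol; the value computed at ωB97M-V/def2-TZVP is -51.7 kcal/mol; the difference, 0.3 kcal/mol, is inside the margin.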